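How close did a forecast from the structures alone come for this step?

The forecaster could see the structures, the bonds that change, the level, the medium and what was asked, and it could see no number of the calculation. So let us begin where it began. The step as drawn is `CCOC(=O)[C:1](=[O:3])[CH:6]=[C:5]=[O:2].FC(F)(F)[CH:7]=[O:10]>>CCOC(=O)[C:1]1=[CH:6][C:5](=[O:2])[O:10][C@H:7](C(F)(F)F)[O:3]1`. The step drawn here, read from left to right, is a [4+2] cycloaddition of an alpha-oxoketene with a carbonyl compound to a 1,3-dioxin-4-one. Partner A is `CCOC(=O)[C:1](=[O:3])[CH:6]=[C:5]=[O:2]`, which bears C1, O2, O3, C5 and C6, and partner B is `[O:10]=[CH:7]C(F)(F)F`, which bears C7 and O10.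

Read the drawing atom by atom. In partner A, O3 is bonded to C1, C1 also carries the ester group, C1 is joined to C6, and C6 is joined to C5, which carries O2. In partner B, C7 carries the trifluoromethyl group and O10. Two bonds form, O3-C7 and C5-O10. C1-C6 rises to a double bond. O3-C1 drops to a single bond, and so do C6-C5 and C7-O10. The product carries a six-membered ring.

From those structures alone, the forecaster reasoned that the step would behave like an attack of O10 on the ketene carbon C5, coupled with a closing of O3 onto C7. The forecaster reasoned that such an addition to a ketene should go easily. The ester group on C1 should make C5 a keener target for O10. The forecaster thought the trifluoromethyl group would make C7 a good acceptor for O3. It also thought that group would weaken O10 as a donor and should add slightly to the barrier. The forecaster expected C5-O10 to be short at the saddle point and O3-C7 to remain long, and it guessed a length for each. The forecaster concluded that the transition state would be central. It guessed a single figure for the barrier above the complex of the two partners.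

Now for what the calculation holds. The path has a single stage, and the saddle point on it has a single imaginary frequency of 231i cm-1. O3-C7 makes up 30% of the stretching of the two forming bonds in the imaginary mode, and C5-O10 makes up 70% of the stretching of the two forming bonds in the imaginary mode.

Take the forming bonds one at a time. The optimised saddle point has O3-C7 measuring 1.97 Å at the transition state. The forecast of 2.35 Å for O3-C7 came out 0.38 Å too long. The other forming bond shows C5-O10 measuring 2.07 Å. For this one, the forecast of 1.85 Å for C5-O10 came out 0.22 Å too short. The finished ring has O3-C7 measuring 1.41 Å at the product end of the path, beside C5-O10 measuring 1.39 Å.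

Lengths alone leave open how far the bonding has moved, so we turn to bond orders. Here by bond order is meant the Wiberg bond order in the IAO basis, by charge the IAO charge, at B3LYP-D3(BJ)/def2-SVP. Of the bonds that the partners bring along, the saddle point has a bond order of 1.29 for C1-C6 at the transition state, a bond order of 1.55 for O3-C1 and a bond order of 1.63 for C7-O10. The forming bonds stand at a bond order of 0.30 for O3-C7 and a bond order of 0.21 for C5-O10. O3-C7 has covered 28% of the way to its product bond order, and C5-O10 has covered 21% of the way to its product bond order. The two forming bonds have made 25% of their change in bond order on average, alongside a synchronicity of 0.86 at the transition state. The blind forecast that the transition state would be central does not hold: the saddle point is early.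

What about the frontier orbitals of the separate partners? Partner A has the HOMO of partner A at -7.2 eV at B3LYP-D3(BJ)/def2-SVP and the LUMO of partner A at -2.2 eV at B3LYP-D3(BJ)/def2-SVP. Partner B has the HOMO of partner B at -8.3 eV at B3LYP-D3(BJ)/def2-SVP and the LUMO of partner B at -2.2 eV at B3LYP-D3(BJ)/def2-SVP. The gap from the HOMO of partner A to the LUMO of partner B at B3LYP-D3(BJ)/def2-SVP, 5.0 eV, is smaller than the gap from the HOMO of partner B to the LUMO of partner A at B3LYP-D3(BJ)/def2-SVP, 6.1 eV. Turning to the charge carried by each partner, partner A has given up 0.08 e of charge at the transition state, and partner B has taken up 0.08 e of charge at the transition state.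

That leaves the energy. Unless something else is named, an energy here is an electronic energy at ωB97M-V/def2-TZVP on geometries from B3LYP-D3(BJ)/def2-SVP in the gas phase, and a barrier is counted from the complex of the two partners. Bending the partners into shape comes at a price. The electronic distortion energy of partner A at B3LYP-D3(BJ)/def2-SVP in the gas phase, 13.3 kcal/mol, is larger than that of partner B, 5.8 kcal/mol. Against that cost stands an electronic interaction energy of -21.8 kcal/mol between the two distorted partners at the transition state at B3LYP-D3(BJ)/def2-SVP in the gas phase. The path as a whole carries a reaction energy in electronic energy between the minima at the two ends of the path at ωB97M-V/def2-TZVP//B3LYP-D3(BJ)/def2-SVP in the gas phase that comes to -26.4 kcal/mol. Finally the climb itself. With the saddle point and the minima on both sides kept as optimised at B3LYP-D3(BJ)/def2-SVP, the barrier in electronic energy above the complex of the two partners in the gas phase comes to 3.9 kcal/mol at B3LYP-D3(BJ)/def2-SVP, 3.5 kcal/mol at B3LYP-D3(BJ)/6-31G(d), 6.9 kcal/mol at M06-2X/6-31G(d), 3.8 kcal/mol at PBE0-D3(BJ)/def2-TZVP and 7.0 kcal/mol at ωB97M-V/def2-TZVP. The blind forecast of 13.0 kcal/mol for the barrier in electronic energy above the complex of the two partners at ωB97M-V/def2-TZVP//B3LYP-D3(BJ)/def2-SVP in the gas phase came out 6.0 kcal/mol too high.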